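Which bonds have to be made and broken in `C[C:6](O)=[O:4].[H]/N=[CH:2]/[NH:1]C>>[H]/N=[CH:2]/[O:4][C:6](C)(O)[NH:1]C`? Its class: steps of two public data sets, computed anew, in which bonds between the same elements form, break and change their order in the same pattern.

Two bonds have to form, N1-C6 and C2-O4, and one has to break, N1-C2. C6-O4 stays in place and drops to a single bond. No bond to hydrogen forms or breaks in this step.

What are the two molecules that carry these atoms? The first is acetic acid. Its carboxyl carbon, C6, bears a methyl group and a hydroxyl group and is doubly bonded to O4. The second is a formamidine with a methyl group on one nitrogen. Its C2 bears one hydrogen, a double bond to an imine nitrogen with a hydrogen of its own, and a single bond to N1. N1 bears the methyl group and one hydrogen.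

How do the reacting atoms connect? Each molecule puts one bond into the exchange: C6-O4 from the acid and N1-C2 from the amidine. N1 passes from C2 to C6, and O4 stays on C6 and takes on C2 as a second partner. At the saddle point the reacting atoms N1, C2, O4 and C6 form a ring of four atoms.

What is new in the product? The two molecules have become one. C6 now bears four single bonds, to its methyl group, its hydroxyl group, O4 and N1. O4 now links C6 to C2, and C2 bears O4 in the place of N1, with its hydrogen and its double bond to the imine nitrogen as drawn at the start.

Both barriers are electronic energies in the gas phase, counted from the separated molecules, on geometries from B3LYP-D3(BJ)/def2-SVP.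

The barrier of this step: 50.1 kcal/mol at M06-2X/def2-TZVP; 49.7 kcal/mol at ωB97M-V/def2-TZVP; the move, -0.4 kcal/mol. Eight of ten of the 121 steps of its class computed alike show a move between -2.4 kcal/mol and -0.1 kcal/mol, with a median of -1.0 kcal/mol: this step lies inside that span. What to allow for on a next step of this class computed alike: 1.4 kcal/mol around the barrier at M06-2X/def2-TZVP with the class's median added, as in eight of ten or more of these steps. This step's own sum, 49.1 kcal/mol, misses its barrier at ωB97M-V/def2-TZVP by 0.6 kcal/mol: within the allowance; without the median added the miss is 0.4 kcal/mol; this step is one of the 121 steps counted.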